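The question asks how high the barrier of the step `Cl[C:9]([CH:7]=[CH2:3])=[CH2:8].O=C1C[C:4](=[CH2:6])C(=O)O1>>O=C1C[C@:4]2(C(=O)O1)[CH2:8][C:9](Cl)=[CH:7][CH2:3][CH2:6]2` is, and in which kinds of energy that barrier can be quoted.

In the first molecule, C9 carries the chlorine and is bonded to C7 and C8, while C3 and C8 are the methylene ends of the four-carbon chain. In the second molecule, C4 belongs to a five-membered anhydride ring, where it is joined to a ring methylene and to a ring carbonyl carbon, and it carries the exocyclic methylene C6. As drawn, C3-C6 forms and C8-C4 forms. A six-membered ring closes, and it shares the spiro carbon C4 with the anhydride ring. C3-C7, C9-C8 and C6-C4 each drop to a single bond, and C7-C9 rises to a double bond. At the transition state the reacting atoms form a ring of six atoms, in the exo arrangement. As drawn, from left to right, this step is a Diels-Alder reaction.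

The forecaster reasoned that the chlorine on C9 would leave the reactivity of the diene close to that of the parent. It argued that the carbonyl conjugated with the methylene would lower the empty orbital of the alkene. The forecaster judged that the quaternary centre at C4 and the less favourable regiochemistry would raise the barrier somewhat above that of a plain diene with an activated alkene. The forecaster expected a strongly downhill reaction from two pi bonds turning into two sigma bonds, and it reasoned that the lost conjugation and the new spiro centre would trim that release.

Which number, then, is the barrier? The level is ωB97M-V/def2-TZVP//B3LYP-D3(BJ)/def2-SVP in the gas phase and the energies are given in electronic energy, unless something else is named; a barrier is counted from the separated molecules. The calculation gives the saddle point a barrier in electronic energy above the separated molecules at ωB97M-V/def2-TZVP//B3LYP-D3(BJ)/def2-SVP in the gas phase that comes to 16.8 kcal/mol. The blind forecast of 20.0 kcal/mol for the barrier in electronic energy above the separated molecules at ωB97M-V/def2-TZVP//B3LYP-D3(BJ)/def2-SVP in the gas phase lies 3.2 kcal/mol over the calculated value.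

Zero-point energy brings a barrier in electronic energy with zero-point energy above the separated molecules at ωB97M-V/def2-TZVP//B3LYP-D3(BJ)/def2-SVP in the gas phase that comes to 18.6 kcal/mol. Enthalpy then gives a barrier in enthalpy above the separated molecules at ωB97M-V/def2-TZVP//B3LYP-D3(BJ)/def2-SVP in the gas phase that comes to 17.9 kcal/mol. The free energy of activation is the free energy of the saddle point minus that of the starting molecules, and it is the quantity that enters the rate constant. The harmonic treatment comes out as a barrier in free energy (harmonic, 1 atm) above the separated molecules at ωB97M-V/def2-TZVP//B3LYP-D3(BJ)/def2-SVP in the gas phase that comes to 32.0 kcal/mol. Its counterpart in the other standard state is a barrier in free energy (harmonic, 1 M) above the separated molecules at ωB97M-V/def2-TZVP//B3LYP-D3(BJ)/def2-SVP in the gas phase that comes to 30.1 kcal/mol. The treatment of the low modes yields a barrier in free energy (low modes after Grimme, 1 atm) above the separated molecules at ωB97M-V/def2-TZVP//B3LYP-D3(BJ)/def2-SVP in the gas phase that comes to 32.6 kcal/mol. With the other standard state, the same treatment yields a barrier in free energy (low modes after Grimme, 1 M) above the separated molecules at ωB97M-V/def2-TZVP//B3LYP-D3(BJ)/def2-SVP in the gas phase that comes to 30.8 kcal/mol.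

The path leads to the product. The calculation finds a reaction energy of -43.0 kcal/mol in electronic energy between the minima at the two ends of the path at ωB97M-V/def2-TZVP//B3LYP-D3(BJ)/def2-SVP in the gas phase. The step also shows a reaction energy of -39.4 kcal/mol in electronic energy between the minima at the two ends of the path at B3LYP-D3(BJ)/def2-SVP in the gas phase. The two sides have a reaction energy of -48.3 kcal/mol in electronic energy between the separate, relaxed molecules of the two sides at ωB97M-V/def2-TZVP//B3LYP-D3(BJ)/def2-SVP in the gas phase. The blind forecast of -32.0 kcal/mol for the reaction energy in electronic energy between the separate, relaxed molecules of the two sides at ωB97M-V/def2-TZVP//B3LYP-D3(BJ)/def2-SVP in the gas phase lies 16.3 kcal/mol over the calculated value.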